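How high is the barrier when this ring gives off carbon dioxide, and how far does that number differ from one level of theory to another?

Let us start with the drawing, `O=[C:6]1[CH2:9][C@@H:7](c2ccccc2F)[O:4]1>>O=[C:6]=[O:4].Fc1ccccc1[CH:7]=[CH2:9]`. The reactant `O=[C:6]1[CH2:9][C@@H:7](c2ccccc2F)[O:4]1` is a four-membered ring of three carbons and one oxygen, and one of those carbons carries a carbonyl oxygen outside the ring. That carbonyl carbon is C6, and it is joined to the ring oxygen O4. Next to it sits C9, a plain methylene group that links C6 to C7. C7 holds one hydrogen and an aryl ring with a fluorine on the carbon next to the point of attachment, and C7 closes the four-membered ring through O4.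

On the product side stand `O=[C:6]=[O:4]` and `[CH2:9]=[CH:7]c1ccccc1F`. Two bonds break, C9-C6 and C7-O4. C9-C7 rises to a double bond in the alkene, and O4-C6 rises to a double bond in carbon dioxide. So every one of the four ring bonds changes.

That leaves the questions for the calculation. How high does the saddle point between these two sides stand? How much energy lies between the two sides once the molecules have parted? And how far do those numbers differ from level to level?

The saddle point and the minima on both sides were optimised at B3LYP-D3(BJ)/def2-SVP, and every other level here is a single point on those geometries. In what follows, energies are given in electronic energy at B3LYP-D3(BJ)/def2-SVP in the gas phase, unless something else is named, and a barrier is counted from the reactant at its lowest located minimum. For the saddle point, the calculation gives a barrier of 32.9 kcal/mol in electronic energy above the reactant at its lowest located minimum at B3LYP-D3(BJ)/def2-SVP in the gas phase. For the step as a whole, it yields a -10.8 kcal/mol reaction energy in electronic energy between the separate, relaxed molecules of the two sides at B3LYP-D3(BJ)/def2-SVP in the gas phase.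

Now take a change of basis set alone. The single point for the saddle point yields a barrier of 29.3 kcal/mol in electronic energy above the reactant at its lowest located minimum at B3LYP-D3(BJ)/def2-TZVP//B3LYP-D3(BJ)/def2-SVP in the gas phase. The whole step comes out with a -16.0 kcal/mol reaction energy in electronic energy between the separate, relaxed molecules of the two sides at B3LYP-D3(BJ)/def2-TZVP//B3LYP-D3(BJ)/def2-SVP in the gas phase. As for the shift, in electronic energy in the gas phase, the change from B3LYP-D3(BJ)/def2-SVP to B3LYP-D3(BJ)/def2-TZVP//B3LYP-D3(BJ)/def2-SVP lowers the barrier, counted from the reactant at its lowest located minimum, by 3.6 kcal/mol.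

Then comes a change of functional, with that last basis set kept. Here the saddle point has a barrier of 35.5 kcal/mol in electronic energy above the reactant at its lowest located minimum at PBE0-D3(BJ)/def2-TZVP//B3LYP-D3(BJ)/def2-SVP in the gas phase. The whole step has a -7.3 kcal/mol reaction energy in electronic energy between the separate, relaxed molecules of the two sides at PBE0-D3(BJ)/def2-TZVP//B3LYP-D3(BJ)/def2-SVP in the gas phase. As for the shift, in electronic energy in the gas phase, the change from B3LYP-D3(BJ)/def2-SVP to PBE0-D3(BJ)/def2-TZVP//B3LYP-D3(BJ)/def2-SVP raises the barrier, counted from the reactant at its lowest located minimum, by 2.6 kcal/mol.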